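We begin at the reacting atoms, as drawn in `[CH2:2]=[N+:8]=[N-:3].CC(C)(C)O[CH:5]=[C:6](C)C>>CC(C)(C)O[C@H:5]1[CH2:2][N:8]=[N:3][C:6]1(C)C`. C5 carries the tert-butoxy group through its oxygen, along with one hydrogen, and its neighbour C6 carries two methyl groups. On the other molecule, C2 is the methylene carbon and N3 the terminal nitrogen, with N8 between them. Two bonds must form, C2-C5 and N3-C6, and they close a ring of five atoms: C2, C5, C6, N3 and N8. C5-C6 drops to a single bond, and so does C2-N8.

The step drawn here, read from left to right, is a 1,3-dipolar cycloaddition of a diazo compound to an alkene.

From these structures the forecaster reasoned that the dipole would be nucleophilic and would prefer electron-poor partners. It thought the oxygen on C5 would do little to lower the alkene's unoccupied orbital. The forecaster expected a poor orbital match and a raised barrier. The two methyl groups at C6 and the tert-butoxy group at C5 should add further cost to the approach. For the overall energy, the forecaster reasoned that trading two pi bonds for two sigma bonds would pay for the step. It expected the new quaternary carbon at C6 to trim that gain.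

Before we write any energy on the board, unless the sentence names something else, read every energy as electronic energy at ωB97M-V/def2-TZVP on geometries from B3LYP-D3(BJ)/def2-SVP in the gas phase and every barrier as measured from the separated molecules. We start with the bare electronic energy, where the calculation gives the saddle point a barrier that comes to 20.9 kcal/mol in electronic energy above the separated molecules at ωB97M-V/def2-TZVP//B3LYP-D3(BJ)/def2-SVP in the gas phase. The blind forecast of 20.0 kcal/mol for the barrier in electronic energy above the separated molecules at ωB97M-V/def2-TZVP//B3LYP-D3(BJ)/def2-SVP in the gas phase was 0.9 kcal/mol too low, which counts as a hit.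

Now we walk through the kinds of energy. The barrier, counted from the separated molecules, rises by 1.6 kcal/mol when electronic energy with zero-point energy takes the place of electronic energy at B3LYP-D3(BJ)/def2-SVP in the gas phase. Enthalpy is our next stop: the barrier, counted from the separated molecules, moves by 0.7 kcal/mol when enthalpy takes the place of electronic energy at B3LYP-D3(BJ)/def2-SVP in the gas phase: the two values count as about the same. The barrier, counted from the separated molecules, rises by 13.6 kcal/mol when free energy (harmonic, 1 atm) takes the place of electronic energy at B3LYP-D3(BJ)/def2-SVP in the gas phase. Grimme's treatment of low modes places each vibration's entropy between that of a harmonic oscillator and that of a free rotor, closer to the rotor the softer the vibration, while zero-point energy and enthalpy stay harmonic. The barrier, counted from the separated molecules, rises by 13.8 kcal/mol when free energy (low modes after Grimme, 1 atm) takes the place of electronic energy at B3LYP-D3(BJ)/def2-SVP in the gas phase. The standard state is our final change, and the harmonic column shows a barrier that comes to 32.6 kcal/mol in free energy (harmonic, 1 M) above the separated molecules at ωB97M-V/def2-TZVP//B3LYP-D3(BJ)/def2-SVP in the gas phase. The barrier, counted from the separated molecules, rises by 11.9 kcal/mol when free energy (low modes after Grimme, 1 M) takes the place of electronic energy at B3LYP-D3(BJ)/def2-SVP in the gas phase.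

Next we keep the geometries and swap the method. Level after level on the same structures (the saddle point and the minima on both sides, from B3LYP-D3(BJ)/def2-SVP), the barrier in electronic energy above the separated molecules in the gas phase reads 17.4 kcal/mol at B3LYP-D3(BJ)/def2-SVP, 15.6 kcal/mol at B3LYP-D3(BJ)/6-31G(d), 17.1 kcal/mol at PBE0-D3(BJ)/def2-SVP, 20.6 kcal/mol at ωB97X-D/def2-SVP and 20.9 kcal/mol at ωB97M-V/def2-TZVP.

We add the continuum solvents at the end of the list. At B3LYP-D3(BJ)/def2-SVP, in electronic energy, a conductor-like polarizable continuum model of acetonitrile in place of the gas phase raises the barrier, counted from the separated molecules, by 1.5 kcal/mol. We turn to the other solvent, and at B3LYP-D3(BJ)/def2-SVP, in electronic energy, a conductor-like polarizable continuum model of toluene in place of the gas phase moves the barrier, counted from the separated molecules, by 0.9 kcal/mol: the two values count as about the same.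

Where does the step lead? The step shows a reaction energy of -37.6 kcal/mol in electronic energy between the separate, relaxed molecules of the two sides at ωB97M-V/def2-TZVP//B3LYP-D3(BJ)/def2-SVP in the gas phase. The blind forecast of -36.0 kcal/mol for the reaction energy in electronic energy between the separate, relaxed molecules of the two sides at ωB97M-V/def2-TZVP//B3LYP-D3(BJ)/def2-SVP in the gas phase was 1.6 kcal/mol too high, which counts as a hit. The path has a reaction energy of -32.5 kcal/mol in electronic energy between the minima at the two ends of the path at ωB97M-V/def2-TZVP//B3LYP-D3(BJ)/def2-SVP in the gas phase.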